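`C[Si](C)(C)[N:5]=[N+:4]=[N-:9].Cl[C:7]#[CH:8]`

Five atoms carry the whole change at the saddle point: N5, N4 and N9 of the azide and C7 and C8 of the alkyne make up the ring of reacting atoms there. The azide `C[Si](C)(C)[N:5]=[N+:4]=[N-:9]` holds a trimethylsilyl group on N5, with N4 in the middle of the chain and N9 at its free end. The alkyne `Cl[C:7]#[CH:8]` has chlorine on C7 and hydrogen on C8. In the product `C[Si](C)(C)[n:5]1[n:4][n:9][c:7](Cl)[cH:8]1` the silyl-bearing N5 is joined to C8, and N9 is joined to the chlorinated C7. Two bonds form: N5-C8 is a new bond, and N9-C7 is a new bond. Nothing breaks as drawn, and all atoms of both reactants end up in the one product.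

The saddle point and the minima on both sides of it were optimised at B3LYP-D3(BJ)/def2-SVP; each of the other levels is a single point on those geometries. How high is the barrier of this step, and how does its value differ among the levels applied? As a convention, barriers are counted from the separated molecules; unless something else is named they are given in electronic energy, in the gas phase, at B3LYP-D3(BJ)/def2-SVP. With the geometries' own level as the starting value, the optimised structures yield a barrier in electronic energy above the separated molecules at B3LYP-D3(BJ)/def2-SVP in the gas phase that comes to 18.1 kcal/mol. The second functional with the same basis set returns a barrier in electronic energy above the separated molecules at PBE0-D3(BJ)/def2-SVP//B3LYP-D3(BJ)/def2-SVP in the gas phase that comes to 18.0 kcal/mol. Its single point with the other basis set comes out as a barrier in electronic energy above the separated molecules at PBE0-D3(BJ)/def2-TZVP//B3LYP-D3(BJ)/def2-SVP in the gas phase that comes to 20.8 kcal/mol. For the third functional, one single point has a barrier in electronic energy above the separated molecules at ωB97X-D/def2-SVP//B3LYP-D3(BJ)/def2-SVP in the gas phase that comes to 22.1 kcal/mol. The remaining single point has a barrier in electronic energy above the separated molecules at ωB97X-D/6-311+G(d,p)//B3LYP-D3(BJ)/def2-SVP in the gas phase that comes to 22.7 kcal/mol.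

What does the step release? The optimised minima give a reaction energy in electronic energy between the separate, relaxed molecules of the two sides at B3LYP-D3(BJ)/def2-SVP in the gas phase that comes to -71.4 kcal/mol. Next in the same order stands a reaction energy in electronic energy between the separate, relaxed molecules of the two sides at PBE0-D3(BJ)/def2-SVP//B3LYP-D3(BJ)/def2-SVP in the gas phase that comes to -80.0 kcal/mol. Then comes a reaction energy in electronic energy between the separate, relaxed molecules of the two sides at PBE0-D3(BJ)/def2-TZVP//B3LYP-D3(BJ)/def2-SVP in the gas phase that comes to -74.3 kcal/mol. The last two entries are a reaction energy in electronic energy between the separate, relaxed molecules of the two sides at ωB97X-D/def2-SVP//B3LYP-D3(BJ)/def2-SVP in the gas phase that comes to -77.8 kcal/mol and a reaction energy in electronic energy between the separate, relaxed molecules of the two sides at ωB97X-D/6-311+G(d,p)//B3LYP-D3(BJ)/def2-SVP in the gas phase that comes to -74.5 kcal/mol.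

The shifts of the barrier are taken against the level of the geometries, in the same order. Going from B3LYP-D3(BJ)/def2-SVP to PBE0-D3(BJ)/def2-SVP//B3LYP-D3(BJ)/def2-SVP, in electronic energy in the gas phase, moves the barrier, counted from the separated molecules, by 0.1 kcal/mol, which counts as about the same. Going from B3LYP-D3(BJ)/def2-SVP to PBE0-D3(BJ)/def2-TZVP//B3LYP-D3(BJ)/def2-SVP, in electronic energy in the gas phase, raises the barrier, counted from the separated molecules, by 2.7 kcal/mol. Going from B3LYP-D3(BJ)/def2-SVP to ωB97X-D/def2-SVP//B3LYP-D3(BJ)/def2-SVP, in electronic energy in the gas phase, raises the barrier, counted from the separated molecules, by 4.0 kcal/mol. Going from B3LYP-D3(BJ)/def2-SVP to ωB97X-D/6-311+G(d,p)//B3LYP-D3(BJ)/def2-SVP, in electronic energy in the gas phase, raises the barrier, counted from the separated molecules, by 4.5 kcal/mol.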